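`C[Si](C)(C)[C:4]1=[CH:7][C@@H:5](C)[S:8](=O)(=O)[CH2:6]1`

Both reactions start from a five-membered ring of four carbons and one sulfur, the sulfur carrying two oxygens, and both end with sulfur dioxide leaving and an open diene remaining. C5 carries a methyl group in both. C5-S8 breaks and C6-S8 breaks in the same step. C5-C7 rises to a double bond, C4-C6 rises to a double bond, and C7-C4 drops to a single bond, as `C[Si](C)(C)[C:4]1=[CH:7][C@@H:5](C)[S:8](=O)(=O)[CH2:6]1>>C[Si](C)(C)[C:4](/[CH:7]=[CH:5]/C)=[CH2:6].O=[S:8]=O` lays out for one of the pair.

What differs is the one group on C4: trimethylsilyl in `C[C@@H:5]1[CH:7]=[C:4]([Si](C)(C)C)[CH2:6][S:8]1(=O)=O`, cyclobutyl in `C[C@H:5]1[CH:7]=[C:4](C2CCC2)[CH2:6][S:8]1(=O)=O`. In the diene the group still stands on C4. C4 keeps all its neighbours in the reaction, yet two of its ring bonds change order. C4 is also bonded to C6, and C6-S8 breaks.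

What has to be known? Does a group in this position alter the barrier at all? Does it reach C6-S8, the breaking bond nearest to it? Does it reach the other breaking bond? And where does the step end? Each of these needs its own number.

The barrier comes first. The level is ωB97M-V/def2-TZVP//B3LYP-D3(BJ)/def2-SVP in the gas phase and the energies are given in electronic energy, unless something else is named; a barrier is counted from the reactant at its lowest located minimum. Going from the cyclobutyl member to the trimethylsilyl member lowers the barrier in electronic energy above the reactant at its lowest located minimum at ωB97M-V/def2-TZVP//B3LYP-D3(BJ)/def2-SVP in the gas phase by 1.3 kcal/mol, from 34.5 kcal/mol to 33.2 kcal/mol.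

A pair of barriers says nothing about the structures at the top, and those have to be inspected as well, one bond at a time. By bond order is meant the Wiberg bond order in the IAO basis, at B3LYP-D3(BJ)/def2-SVP. Start with the bond beside the group: C6-S8 at the transition state of the cyclobutyl member, 2.13 Å, is shorter than that bond at the transition state of the trimethylsilyl member, 2.17 Å. How do the two breaking bonds stand against each other within each member? C6-S8 at the transition state of the cyclobutyl member, 2.13 Å, is shorter than C5-S8, 2.48 Å, and C6-S8 at the transition state of the trimethylsilyl member, 2.17 Å, is shorter than C5-S8, 2.46 Å.

Distance is one thing and progress another, so which bond has actually changed further? C5-S8 is further along than C6-S8 at the transition state of the cyclobutyl member.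

What of the other breaking bond, the overall progress and the evenness of the change? The two members are about the same in the C5-S8 distance, the mean share of their change in bond order that the two breaking bonds have made and the synchronicity, all at the transition state. Where on the path does the saddle point lie? The transition state is central in both members.

Where does the step end? The reaction energy in electronic energy between the separate, relaxed molecules of the two sides at ωB97M-V/def2-TZVP//B3LYP-D3(BJ)/def2-SVP in the gas phase for the cyclobutyl member, 18.8 kcal/mol, is lower than that for the trimethylsilyl member, 20.0 kcal/mol.

One check remains: how far does the comparison of the barriers hang on the method? The barrier in electronic energy above the reactant at its lowest located minimum at B3LYP-D3(BJ)/def2-SVP in the gas phase for the cyclobutyl member, 19.7 kcal/mol, and that for the trimethylsilyl member, 18.8 kcal/mol, are about the same.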